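Let us begin with what the forecaster could see: the structures, the bonds that change, the level and the medium. It could see no number of the calculation, so it had no energy, no length and no bond order to lean on. We put the reaction on the board for everyone: `C1([C@@:8](OC)([NH2+:7]CCC)[O-:6])=C(C)NC(=O)N[C@H]1c1cc(O)ccc1.[c:11]1(=[O:9])[nH:5]cccc1>>CO[C@:8]([NH:7]CCC)([OH:6])C1[C@@H](NC(NC=1C)=O)c1cccc(c1)O.c1c[c:11]([n:5]cc1)[OH:9]`.

Let us read the left side slowly. The substrate has C8 bonded to O6, to N7, to a methoxy group and to a ring carbon. N7 bears a positive charge and carries H7, while O6 bears a negative charge. The pyridone carries H5 on N5 and has O9 on C11. On the right, O6 bears the former H5, O9 bears the former H7, and neither molecule shows a formal charge. Two bonds form, O6-H5 and H7-O9, and two break, N7-H7 and N5-H5. In kind, the step is a proton relay by way of 2-pyridone which converts a zwitterionic tetrahedral adduct into the neutral form.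

Now let us follow the forecaster's thinking. The forecaster reasoned that the gas phase would leave the separated charges poorly stabilised. The forecaster pictured two strong contacts holding the reactants together, and it thought these would line up both protons. It expected little motion of the heavy atoms to be needed. The forecaster concluded that the barrier should be low.

For the two new bonds there was a second line of thought. The forecaster judged O6 to be the strongest base present. H5 should therefore lean towards O6 at the saddle. The forecaster reasoned that the loss of H5 would make O9 more basic. H7 should belong mainly to N7 at the transition state, and O9 should stand at the distance of a strong contact.

Before any energy goes on the board, we note that the zero is the minimum at the start of the path, with gas-phase electronic energy; at the start of the path the molecules lie together as one complex. Behind both geometries and energies stands a neural network potential named OrbMol v2. We write down a -3.2 kcal/mol reaction energy, between the minima at either end, with the products together as one complex. For the climb itself the calculation finds a barrier of 3.8 kcal/mol. The blind forecast of 3.0 kcal/mol for the barrier lies 0.8 kcal/mol under the calculated value. The start is one located arrangement of the partners, in one conformer, which need not be the lowest.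

Next we turn to the geometry, beginning with the two bonds that break. In the reactant we have N7-H7 of length 1.04 Å at the reactant end and an N5-H5 distance of 1.05 Å at the start of the path. At the saddle point the same pair shows N7-H7 measuring 1.09 Å at the transition state and an N5-H5 distance of 1.33 Å at the saddle point. Wiberg bond orders stem from GFN2-xTB. For this pair we then write an N7-H7 bond order of 0.72 in the transition structure and an N5-H5 bond order of 0.37.

Let us look at the heavy atoms around the two proton sites. Around C8 the optimised structure has a C8-O6 bond order of 1.14 and a C8-N7 bond order of 0.79. On the pyridone we read an O9-C11 bond order of 1.39.

That leaves the two new bonds, and we take O6 and H5 next. The computed saddle point has an O6-H5 bond order of 0.49 and an O6-H5 distance of 1.16 Å in the transition structure. The forecast of 1.20 Å for O6-H5 is 0.04 Å longer than the calculated value.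

Our last pair of atoms is H7 and O9, on the pyridone side of the board. Here we write an H7-O9 bond order of 0.17 and an H7-O9 distance of 1.52 Å in the transition structure. The guess of 1.50 Å for H7-O9 is 0.02 Å shorter than the calculated value. The potential stands in for ωB97M-V/def2-TZVPD. The energy of the saddle point was lowered by three tenths of a kcal/mol, to match DFT on steps of this kind. Electronic energies hold no zero-point energy, and a hydrogen moves in this step.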